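What can be read off the drawn structures before any energy is known? The diene `[CH2:7]=[CH:5]/[CH:2]=[CH:8]/Cl` bears a chlorine atom on its terminal carbon C8, and its other terminus C7 is a plain methylene end. The alkene `CO/[CH:4]=[CH:1]/C=O` carries a methoxy group on C4 and an aldehyde group on C1. C7-C4 forms and C8-C1 forms, so a ring closes. In the product `CO[C@H]1CC=C[C@@H](Cl)[C@@H]1C=O` the chlorine, aldehyde and methoxy groups stand on three neighbouring ring carbons.

How high should the climb be? The forecaster reasoned that the aldehyde group activates the alkene, and it reasoned that the methoxy group on the same double bond pushes electron density back and takes away part of that activation. The forecaster judged that the chlorine would move the reactivity of the diene neither strongly up nor strongly down. For the reaction energy the forecaster argued that two pi bonds would be traded for two sigma bonds in a relaxed ring.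

A number means nothing until its convention is fixed: unless something else is named, an energy here is an electronic energy at ωB97M-V/def2-TZVP on geometries from B3LYP-D3(BJ)/def2-SVP in the gas phase, and a barrier is counted from the separated molecules. For this saddle point the calculation finds a barrier of 24.3 kcal/mol in electronic energy above the separated molecules at ωB97M-V/def2-TZVP//B3LYP-D3(BJ)/def2-SVP in the gas phase. Concerning that height, the blind forecast of 23.0 kcal/mol for the barrier in electronic energy above the separated molecules at ωB97M-V/def2-TZVP//B3LYP-D3(BJ)/def2-SVP in the gas phase came out 1.3 kcal/mol too low, which counts as a hit. The blind forecast of -36.0 kcal/mol for the reaction energy in electronic energy between the separate, relaxed molecules of the two sides at ωB97M-V/def2-TZVP//B3LYP-D3(BJ)/def2-SVP in the gas phase came out 2.1 kcal/mol too high.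

Which other numbers may carry the same name? Zero-point energy is the vibrational energy that a molecule keeps even in its lowest vibrational state. With that term included, going from electronic energy to electronic energy with zero-point energy at B3LYP-D3(BJ)/def2-SVP in the gas phase raises the barrier, counted from the separated molecules, by 1.6 kcal/mol. And the enthalpy? Going from electronic energy to enthalpy at B3LYP-D3(BJ)/def2-SVP in the gas phase moves the barrier, counted from the separated molecules, by 0.8 kcal/mol, which counts as about the same. What does the free energy do? Here going from electronic energy to free energy (harmonic, 1 atm) at B3LYP-D3(BJ)/def2-SVP in the gas phase raises the barrier, counted from the separated molecules, by 14.9 kcal/mol. When the low modes are treated after Grimme, the same saddle point has a barrier of 39.7 kcal/mol in free energy (low modes after Grimme, 1 atm) above the separated molecules at ωB97M-V/def2-TZVP//B3LYP-D3(BJ)/def2-SVP in the gas phase. The standard state still has to be named, and with the harmonic treatment the computed result is a barrier of 37.3 kcal/mol in free energy (harmonic, 1 M) above the separated molecules at ωB97M-V/def2-TZVP//B3LYP-D3(BJ)/def2-SVP in the gas phase.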